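`O=[C:5]1[C@H:7]2[CH:3]=[C:11](Cl)[C@@H:9]([O:6]1)[CH:4]=[C:1]2c1cccs1`

Start with what sits next to the reacting atoms: C11, beside C9, bears a chlorine, and C1, beside C7, bears a thiophene ring, attached through the ring carbon next to sulfur. Here is the reaction as drawn: `O=[C:5]1[C@H:7]2[CH:3]=[C:11](Cl)[C@@H:9]([O:6]1)[CH:4]=[C:1]2c1cccs1>>O=[C:5]=[O:6].Cl[c:11]1[cH:3][cH:7][c:1](-c2cccs2)[cH:4][cH:9]1`. As drawn, from left to right, this step is a retro-Diels-Alder loss of carbon dioxide from the bicyclic adduct of a 2-pyrone and an alkyne. What are you looking at in the reactant? You have a six-membered carbon ring, C7, C3, C11, C9, C4 and C1, with two double bonds, C3-C11 and C1-C4. C7 and C9 are the bridgeheads, and each carries one hydrogen. Across them runs a bridge of two atoms: the carbonyl carbon C5 on C7 and the ester oxygen O6 on C9, with C5 and O6 joined to each other. Which bonds have to go? Two of them: C7-C5 breaks and C9-O6 breaks, and these two bonds tie the bridge to the carbon ring. What does the bridge become? O6-C5 rises to a double bond. C5 now bears two doubly bonded oxygens, and the bridge is a free molecule of carbon dioxide, `O=C=O`. And what is new in the other product, `Cl[c:11]1[cH:3][cH:7][c:1](-c2cccs2)[cH:4][cH:9]1`? The carbon ring is now a benzene ring, and C7 and C9 each bear a hydrogen and their two ring neighbours and nothing else, with the chlorine and the thiophene ring para to each other. Electronic energies in the gas phase, barriers from the reactant at its lowest located minimum; both levels on geometries from B3LYP-D3(BJ)/def2-SVP. From B3LYP/def2-SVP to B3LYP-D3(BJ)/def2-SVP this step's barrier goes from 15.7 kcal/mol to 15.2 kcal/mol: by -0.5 kcal/mol. Of its class 357 steps are computed alike: for them that move has a median of -0.4 kcal/mol, and eight of ten lie between -0.7 kcal/mol and -0.1 kcal/mol: this step lies inside that span. The barrier at B3LYP-D3(BJ)/def2-SVP of a next step computed alike is estimated by its barrier at B3LYP/def2-SVP with the class's median added, give or take 0.3 kcal/mol: the sum lay that near in eight of ten or more of the steps counted. This step itself: 15.7 kcal/mol at B3LYP/def2-SVP against 15.2 kcal/mol at B3LYP-D3(BJ)/def2-SVP, 0.5 kcal/mol apart; with the median added 15.3 kcal/mol, 0.1 kcal/mol apart: within the allowance. This step belongs to the 357 steps counted.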